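A: Start with the drawing, `FC(F)[C@@H:9]1[CH:1]=[CH:2][CH:3]=[CH:8]1`. A five-membered carbon ring holds C9, C1, C2, C3 and C8. C9 carries the difluoromethyl group and H9, and it is the one saturated ring atom. Its ring neighbours are C1 and C8, each an end of the diene.

B: And on the other side?

A: `FC(F)[C:9]1=[CH:1][CH:2]=[CH:3][CH2:8]1`. H9-C9 breaks and H9-C8 forms. C9-C1 rises to a double bond, and so does C2-C3. C1-C2 drops to a single bond, and so does C3-C8. The difluoromethyl group now stands on an unsaturated ring carbon, and C8 is the saturated one.

B: What would one say of it from the structures alone?

A: The forecaster pictured a concerted shift with the hydrogen bridging the two carbons at the saddle point. It reasoned that the ring keeps the two ends close, so the climb should be the generic one for such a shift. The forecaster thought the substituent on the departing carbon would add some cost, and it thought a product lying lower would take some away. The forecaster concluded that these two effects should about cancel. For the reaction energy, the forecaster argued that a substituted diene should lie somewhat below the reactant.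

B: Then fix the convention.

A: Here energies are given in electronic energy at ωB97M-V/def2-TZVP//B3LYP-D3(BJ)/def2-SVP in the gas phase, unless something else is named, and a barrier is counted from the reactant at its lowest located minimum. The saddle point stands as a 27.9 kcal/mol barrier in electronic energy above the reactant at its lowest located minimum at ωB97M-V/def2-TZVP//B3LYP-D3(BJ)/def2-SVP in the gas phase.

B: How did the advance estimate do on that height?

A: The blind forecast of 26.0 kcal/mol for the barrier in electronic energy above the reactant at its lowest located minimum at ωB97M-V/def2-TZVP//B3LYP-D3(BJ)/def2-SVP in the gas phase lies 1.9 kcal/mol under the calculated value and counts as a hit.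

B: Now the balance of the two sides.

A: The blind forecast of -2.5 kcal/mol for the reaction energy in electronic energy between the separate, relaxed molecules of the two sides at ωB97M-V/def2-TZVP//B3LYP-D3(BJ)/def2-SVP in the gas phase lies 1.5 kcal/mol under the calculated value and counts as a hit.

B: That barrier is bare electronic energy. Go on through the other kinds.

A: Zero-point energy comes next: going from electronic energy to electronic energy with zero-point energy at B3LYP-D3(BJ)/def2-SVP in the gas phase lowers the barrier, counted from the reactant at its lowest located minimum, by 2.4 kcal/mol. With thermal terms, going from electronic energy to enthalpy at B3LYP-D3(BJ)/def2-SVP in the gas phase lowers the barrier, counted from the reactant at its lowest located minimum, by 2.5 kcal/mol. The harmonic treatment then leaves a 25.6 kcal/mol barrier in free energy (harmonic, 1 atm) above the reactant at its lowest located minimum at ωB97M-V/def2-TZVP//B3LYP-D3(BJ)/def2-SVP in the gas phase.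

B: Does the standard state matter for this step?

A: The calculation has a 25.6 kcal/mol barrier in free energy (harmonic, 1 M) above the reactant at its lowest located minimum at ωB97M-V/def2-TZVP//B3LYP-D3(BJ)/def2-SVP in the gas phase.

B: And the soft vibrations? Say what the treatment after Grimme does.

A: It places the entropy of each vibration between that of a harmonic oscillator and that of a free rotor, closer to the rotor the softer the vibration is, while zero-point energy and enthalpy stay harmonic.

B: With that in place?

A: The same saddle point is quoted as a 25.7 kcal/mol barrier in free energy (low modes after Grimme, 1 atm) above the reactant at its lowest located minimum at ωB97M-V/def2-TZVP//B3LYP-D3(BJ)/def2-SVP in the gas phase.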